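At the reactant end of the path, before any bond has started to change, there is one molecule: `N#Cc1cccc([C@@H:4]2[CH:7]=[CH:3][CH2:9][S:6]2(=O)=O)c1`. What does its ring consist of? The ring has five members: C4, C7, C3, C9 and S6. S6 is a sulfur atom, and beyond its two ring bonds it carries two oxygen atoms, each by a double bond. The only carbon-carbon double bond of the ring joins C7 and C3. C4 and C9 are the two ring carbons bonded to S6, and each of them is also bonded to one of the two alkene carbons: C4 to C7, C9 to C3.

Where does the step lead from this molecule? The whole change, with the atoms labelled, reads `N#Cc1cccc([C@@H:4]2[CH:7]=[CH:3][CH2:9][S:6]2(=O)=O)c1>>N#Cc1cccc(/[CH:4]=[CH:7]/[CH:3]=[CH2:9])c1.O=[S:6]=O`.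

The step drawn here, read from left to right, is a cheletropic loss of sulfur dioxide from a 3-sulfolene to a diene.

What are the two molecules at the other end? The larger one is an open chain of four carbons, C4, C7, C3 and C9, with double bonds at both ends of the chain. The smaller one is sulfur dioxide, made of S6 and the two oxygen atoms it carried in the ring. The five-membered ring is gone, and S6 is bonded to carbon nowhere on the product side.

Which bonds change on the way? C4-S6 breaks and C9-S6 breaks, and these are the two bonds that S6 holds to carbon. No new bond forms between atoms that were apart in the reactant. Inside the carbon chain the bonds are rearranged: C4-C7 rises to a double bond, C3-C9 rises to a double bond, and C7-C3 drops to a single bond.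

What do the reacting atoms carry? C4 bears one hydrogen and a phenyl ring, and that ring has a cyano group in the meta position to C4. C4 is a stereocentre as drawn, and in the diene it is a doubly bonded carbon, with the phenyl ring and C3 trans across C4-C7. C9 bears two hydrogens and ends the diene as a methylene end. C7 and C3 each bear one hydrogen on both sides of the arrow.

Energies are electronic, at B3LYP-D3(BJ)/def2-SVP in the gas phase, counted from the minimum at the reactant end of the path; how far a bond has come means the share made of its change in Wiberg bond order between the path's two ends. 16.1 kcal/mol is the barrier, -2.3 kcal/mol the reaction energy. The saddle point in numbers: C4-S6 2.40 Å (bond order 0.29) and C9-S6 2.24 Å (bond order 0.38). There the two breaking bonds have come 55% of their way on the mean; in its class, 408 steps computed alike, the median is 54% and eight of ten lie between 50% and 58%: this step lies inside that span. Halved at the median of their reaction energies, +1.1 kcal/mol, these steps show a median of 54% at the saddle points of the half with the lower reaction energies and of 55% in the other half: in this class the two halves do not part clearly; this step is of the half with the lower reaction energies. The 87 classes computed alike, cut in three by their median reaction energies: in the most downhill third (-107.9 kcal/mol to -31.5 kcal/mol) the classes' saddle points lie at a median of 27%, in the middle third at 39%, in the third at the uphill end (-9.5 kcal/mol to +39.7 kcal/mol) at 51%; this step's class, at +1.1 kcal/mol, is of the last third; for related steps textbooks know this direction, the more downhill the earlier the saddle point, as the Hammond postulate. B3LYP-D3(BJ)/def2-SVP puts this step's barrier too low: on the same geometries ωB97M-V/def2-TZVP gives 29.7 kcal/mol. For steps of this kind ωB97M-V/def2-TZVP puts the reaction energy about 13 kcal/mol higher than B3LYP-D3(BJ)/def2-SVP does, which would make it about +11 kcal/mol for this step. In electronic energy the step is therefore uphill, not downhill. At ωB97M-V/def2-TZVP the median reaction energy for this step's class would be about +14 kcal/mol in place of +1.1 kcal/mol.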